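`N#Cc1ccc([C:7]2=[CH:1][CH2:6][CH2:2]2)cc1`

A benzene ring sits on C7 in `N#Cc1ccc([C:7]2=[CH:1][CH2:6][CH2:2]2)cc1>>N#Cc1ccc([C:7]([CH:1]=[CH2:6])=[CH2:2])cc1`, and that benzene ring carries a cyano group at the position para to C7.

As drawn, from left to right, this step is an electrocyclic ring opening of a cyclobutene.

What does the reactant hold? Its small ring has four carbon atoms: C7, C1, C6 and C2. C7 and C1 share the one double bond of this ring. C7 carries the cyanophenyl group and no hydrogen. C1 carries one hydrogen. C6 and C2 are methylene groups, each with two hydrogens. The cyanophenyl group is bonded to the small ring through C7 alone, and C1, C6 and C2 bear nothing but hydrogen beyond their ring bonds.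

Which atoms stand next to the substituted carbon? C1 and C2 are the two ring neighbours of C7. C6 has no bond to C7: it is bonded to C1 and to C2.

Which bonds change? The one bond that breaks is C6-C2, the single bond between the two methylene groups. C6-C1 rises to a double bond. C7-C2 rises to a double bond. C1-C7 drops to a single bond. No bond forms between atoms that are unbonded in the reactant.

Do any hydrogens change places? None do: each carbon bears the same hydrogens on both sides of the arrow. The benzene ring, its cyano group and the bond that joins the benzene ring to C7 are also the same on both sides.

What is new in the product? The small ring is gone. In its place stands an open chain of four carbons in the sequence C6, C1, C7, C2, with a double bond at each end of the chain, and C6 and C2 are now terminal methylene ends.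

Counted from the reactant at its lowest located minimum; in this class one molecule passes through the saddle point; all at B3LYP-D3(BJ)/def2-SVP, geometries and harmonic frequencies too, as an ideal gas at 298.15 K and 1 atm.

A Gibbs free energy of activation adds to the electronic barrier the changes in zero-point energy, thermal enthalpy and, times minus the temperature, entropy.

A correction of -1.6 kcal/mol leads from 35.4 kcal/mol in electronic energy to 33.8 kcal/mol in free energy.

208 reactions of the class are counted: their median correction is -1.8 kcal/mol, and four of five run from -2.5 kcal/mol to -1.3 kcal/mol; here it lies inside that range.

For a further reaction of the class: its electronic barrier less 1.8 kcal/mol, margin 0.7 kcal/mol: enough in at least four of five counted reactions.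

For this reaction the median correction gives 33.6 kcal/mol, the computed barrier 33.8 kcal/mol: a gap of 0.2 kcal/mol, inside the margin.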